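Bonds to break and bonds to make, named by atom label, come straight off the drawing: `O=[C:7]1[CH2:2][CH2:8][N:1]1c1ccc(F)cc1>>O=[C:7]=[N:1]c1ccc(F)cc1.[CH2:2]=[CH2:8]`. The step drawn here, read from left to right, is a [2+2] cycloreversion of a beta-lactam to an alkene and an isocyanate. C2-C7 and C8-N1 are the two bonds that break, and they share no atom. Both belong to the four-membered ring of the reactant, which runs N1, C7, C2, C8. C7 is the carbonyl carbon of the lactam: it carries a doubly bonded oxygen and is joined to N1 as in an amide. N1 is a tertiary nitrogen, and beyond its two ring bonds it carries a phenyl ring with fluorine para to it. C2 and C8 are methylene groups with two hydrogens each and no substituent. One molecule goes in, two come out, and the ring is gone. C2-C8 rises to a double bond, which gives ethylene. N1-C7 rises to a double bond, which leaves C7 with two double bonds, one to oxygen and one to N1, in the aryl isocyanate. Gas phase, electronic energies, barriers from the reactant at its lowest located minimum; the geometries come from B3LYP-D3(BJ)/def2-SVP. 58.1 kcal/mol at B3LYP/def2-SVP, 58.4 kcal/mol at B3LYP-D3(BJ)/def2-SVP: this step's barrier moves by +0.3 kcal/mol between the two. Among the 43 steps of its class computed alike the median move is 0.0 kcal/mol; between -0.4 kcal/mol and +0.3 kcal/mol lie eight of ten: this step lies at the upper edge of that span. In the median the class hardly moves, by 0.0 kcal/mol: what matters is the allowance; for a next step of this class computed alike, add the class's median to its barrier at B3LYP/def2-SVP and allow 0.4 kcal/mol either way for the barrier at B3LYP-D3(BJ)/def2-SVP: of the steps counted, eight of ten or more bear that out. Left as it stands, this step's 58.1 kcal/mol at B3LYP/def2-SVP lies 0.3 kcal/mol from its barrier at B3LYP-D3(BJ)/def2-SVP; the class's median added gives a sum of 58.1 kcal/mol, 0.3 kcal/mol away: within the allowance. This step is one of the 43 steps counted.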